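The reaction `COC[N:3]=[N+:9]=[N-:8].C1COC([C:4]#[CH:2])O1>>COC[n:3]1[n:9][n:8][c:4](C2OCCO2)[cH:2]1` requires two new bonds, N3-C2 and N8-C4. Nothing is severed outright: in the drawn product C2 stays joined to C4 and N9 stays joined to N8, now as members of a ring. The alkyne partner is `[CH:2]#[C:4]C1OCCO1` in both reactions; its C2 carries a hydrogen and its C4 carries the oxygen-containing ring.

The two reactions part at the nitrogen chain. The methoxymethyl member starts from `COC[N:3]=[N+:9]=[N-:8]`, and the methylsulfonyl member starts from `CS(=O)(=O)[N:3]=[N+:9]=[N-:8]`. The varied group stands directly on N3, an atom that gains a bond in this step. N8, the other nitrogen that gains a bond, lies at the opposite end of the chain, with N9 between the two.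

What does this one exchange do to the barrier? Does it touch N3-C2 alone, or N8-C4 at the opposite end as well? And what, at the transition state, differs between the members?

The setting, unless another is named: electronic energy, ωB97M-V/def2-TZVP//B3LYP-D3(BJ)/def2-SVP, the gas phase, with a barrier measured from the complex of the two partners. In the calculation, from the methylsulfonyl member to the methoxymethyl member the barrier in electronic energy above the complex of the two partners at ωB97M-V/def2-TZVP//B3LYP-D3(BJ)/def2-SVP in the gas phase goes down by 4.0 kcal/mol, from 26.1 kcal/mol to 22.1 kcal/mol.

Each member's transition state now needs a look of its own. Charges are IAO charges and bond orders are Wiberg bond orders in the IAO basis, at B3LYP-D3(BJ)/def2-SVP. The group stands on N3. The bond to ask about then is N3-C2, with N8-C4 as its counterpart at the opposite end of the chain. N3-C2 at the transition state of the methylsulfonyl member, 2.19 Å, and N8-C4, 2.17 Å, are about the same, and N8-C4 and N3-C2 are about equally far along at the transition state of the methylsulfonyl member. N3-C2 at the transition state of the methoxymethyl member, 2.18 Å, and N8-C4, 2.19 Å, are about the same, and N3-C2 and N8-C4 are about equally far along at the transition state of the methoxymethyl member. Set side by side, the two members are about the same in the N3-C2 distance, the N8-C4 distance and the charge on C4, all at the transition state. As for the place on the path, the transition state is early in both members.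

Where does the step end? The calculation has it that the reaction energy in electronic energy between the minima at the two ends of the path at ωB97M-V/def2-TZVP//B3LYP-D3(BJ)/def2-SVP in the gas phase for the methylsulfonyl member, -61.3 kcal/mol, is higher than that for the methoxymethyl member, -71.2 kcal/mol.

Now the atoms that take up the new bonds, beginning with the one that bears the group. At N3 itself, the charge on N3 at the transition state of the methoxymethyl member, -0.23 e, is more positive than that at the transition state of the methylsulfonyl member, -0.46 e. Its new bonding partner shows a contrast too: the charge on C2 at the transition state of the methoxymethyl member, -0.19 e, is more negative than that at the transition state of the methylsulfonyl member, -0.16 e. At the opposite end of the chain, the charge on N8 at the transition state of the methylsulfonyl member, -0.10 e, is more positive than that at the transition state of the methoxymethyl member, -0.15 e.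

Which of these charges goes along with the barrier in this pair?

In this pair the lower barrier in electronic energy above the complex of the two partners at ωB97M-V/def2-TZVP//B3LYP-D3(BJ)/def2-SVP in the gas phase goes with the more negative charge on N8 at the transition state.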